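A: Start with `N[CH2:8][N:7](O)[OH:1]`. C8 is a methylene carbon that bears an amino group on one side and N7 on the other. N7 carries two hydroxyl groups, and O1 with its hydrogen H1 is one of them. H8 is one of the hydrogens on C8.

B: And the products?

A: `[NH2+]=[CH:8][N:7](O)[O-:1]` and `[H][H]`. C8-H8 breaks, O1-H1 breaks, and H1-H8 forms. The fragment that remains is drawn with a positive charge on the former amino nitrogen, now doubly bonded to C8, and a negative charge on O1. At the transition state the reacting atoms H8, C8, N7, O1 and H1 make a ring of five atoms.

B: What would one say from the drawing alone?

A: A forecaster who saw only the structures tried it. The forecaster reasoned that the amino group pushes electron density onto C8 and makes H8 hydridic. It reasoned that H1 is acidic, and that the second hydroxyl group on N7 adds to this. The forecaster thought that a hydride meeting a proton should ease the loss of dihydrogen. Against that, the forecaster argued that the compact ring, the costly breaking of a bond from carbon to hydrogen and the charge-separated product should keep the barrier up.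

B: And the sequence of events?

A: The forecaster expected the oxygen-bound hydrogen to move first, since it judged that bond to be weaker and more easily polarized. The bond from carbon to hydrogen was expected to follow. The forecaster thought that the charge-separated product should pull the transition state toward the product side. The whole motion was expected to pass over a single saddle, with no intermediate.

B: Then walk the path. Conventions before anything else.

A: For the energies, unless something else is named, an energy here is an electronic energy at B3LYP-D3(BJ)/def2-SVP in the gas phase, and a barrier is counted from the minimum at the reactant end of the path. For the electronic structure, the charges are IAO charges and the bond orders are of Wiberg's kind, in the IAO basis.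

B: Where do the two hydrogens stand on the climb?

A: Look at the gap between H1 and H8 and at the two bonds that hold them: at 27% of the stretch of the path in which the bonds change the electronic energy at B3LYP-D3(BJ)/def2-SVP in the gas phase is 44.6 kcal/mol above the minimum at the reactant end of the path, with H1-H8 at 1.15 Å (bond order 0.28), C8-H8 at 1.46 Å (0.58), O1-H1 at 1.24 Å (0.58).

B: How high is the top?

A: The calculation finds a barrier in electronic energy above the minimum at the reactant end of the path at B3LYP-D3(BJ)/def2-SVP in the gas phase that comes to 50.5 kcal/mol. A single-point energy on the same geometries yields a barrier in electronic energy above the minimum at the reactant end of the path at ωB97M-V/def2-TZVP//B3LYP-D3(BJ)/def2-SVP in the gas phase that comes to 59.0 kcal/mol.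

B: And the number given blind?

A: The blind forecast of 50.0 kcal/mol for the barrier in electronic energy above the minimum at the reactant end of the path at B3LYP-D3(BJ)/def2-SVP in the gas phase was 0.5 kcal/mol too low, which counts as a hit.

B: Where along the path does that top lie?

A: In the calculation, the transition state lies at 43% of the stretch of the path in which the bonds change. On its position, the blind forecast that the transition state would be late does not hold: judged by how far the bond changes have come, the transition state is central.

B: Which of the two breaking bonds goes first?

A: Take the midpoint of each: C8-H8 reaches half of its change at 35% of the stretch of the path in which the bonds change, and O1-H1 reaches half of its change at 37% of that stretch. The verdict on the sequence: the blind forecast that O1-H1 would change before C8-H8 along the path does not hold: along the path C8-H8 and O1-H1 change together.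

B: Is there any pause on the way?

A: As to the shape of the path, the forecast that the path would run in one stage holds: the path runs in one stage.

B: Then show me the three bonds once more, just past the top.

A: The same three distances are the thing to watch there: at 52% of the stretch of the path in which the bonds change the electronic energy at B3LYP-D3(BJ)/def2-SVP in the gas phase is 49.4 kcal/mol above the minimum at the reactant end of the path, with H1-H8 at 0.90 Å (bond order 0.65), C8-H8 at 1.71 Å (0.25), O1-H1 at 1.51 Å (0.27).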